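On both sides of this step the same atoms stay bonded in the same order: `[O:1]=[C:7]([NH:2][c:5]1scc(C)n1)[C:6](c1c[nH]c2c1cccc2)=[O:3]`. No bond forms or breaks: this is a turn about the bond from carbon to nitrogen of an N-aryl amide. We put one finger on C7 and one on N2 and turn. At C7 we find O1 and C6; at N2 we find H2 and C5. C5 sits in a thiazole ring bearing a methyl group, between the ring sulfur and the ring nitrogen. C6 is another carbonyl carbon, with O3, and it carries an indole ring. Along the chain, N2, C7 and C6 lie between H2 and O3. Structures and energies come from OrbMol v2, which is a neural network potential. Which group faces O1 at each end? Does N2 keep its three neighbours in one plane on the way? Does the carbonyl at C7 respond? What becomes of the contact between H2 and O3, and does the bond C7-C6 stay still? What does the turn cost?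

We begin with who faces whom. C5 and H2 trade places: C5 is on the side of O1 in the first minimum, H2 in the second minimum. The torsion angle O1-C7-N2-H2 passes from about 180° in the first minimum to 69° in the transition state and to about 10° in the second minimum. At the saddle point the torsion angle O1-C7-N2-C5 comes to -69°; it is about 0° in the first minimum and about -170° in the second minimum. At the saddle point both groups on N2 lean toward O1, one on each face of the carbonyl plane. Now we read the bonds at the turning centre. C7-N2 is 1.35 Å in the first minimum, 1.44 Å in the transition state and 1.37 Å in the second minimum. The total of the bond angles around N2 is 360° in the first minimum, about 345° at the saddle and 360° in the second minimum. Just one of the two ways over the top was followed. C7-O1 reads 1.20 Å in the transition structure, against 1.22 Å in the first minimum and 1.21 Å in the second minimum, and C7-C6 passes from 1.55 Å in the first minimum to 1.54 Å at the transition state and to 1.54 Å in the second minimum. The contact H2···O3 moves from 2.1 Å through 3.2 Å at the transition state to 3.8 Å. C7-C6 turns as well on the way: at the transition state the departure from flat about C7-C6 comes to about 45°; it is about 0° in the first minimum and about 55° in the second minimum. The potential was trained to match ωB97M-V with def2-TZVPD. With the shapes on the board, we write the energies beside them. The scale is gas-phase electronic energy, from the starting form. The path passes over a saddle point 25.1 kcal/mol above the start. The path began from a single starting conformer. The second minimum sits 10.7 kcal/mol above the first, and that leaves a barrier of 14.4 kcal/mol for the way back.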